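`CCC/[N:4]=[C:9](\C)[CH:6]=[C:1](C)[CH3:5]`

One group is all that separates our two molecules, and it is the group on N4: propyl in `CCC/N=C(\C)C=C(C)C`, phenyl in `CC(C)=C/C(C)=N/c1ccccc1`. Everything else on the board is shared. Let us write out the propyl reaction with its labels: `CCC/[N:4]=[C:9](\C)[CH:6]=[C:1](C)[CH3:5]>>CCC[NH:4]/[C:9](C)=[CH:6]\[C:1](C)=[CH2:5]`. H5 moves from C5, a methyl carbon on C1, to N4, at the other end of the chain. H5-N4 forms and H5-C5 breaks in the same step. In the drawing, C5-C1 and C6-C9 each rise to a double bond, while C1-C6 and C9-N4 each drop to a single bond. The phenyl reaction is drawn the same way, with the same labels.

The change therefore sits directly on a reacting atom: N4 is the atom that gains the bond to the former H5. Three questions go up on the board. What does the swap do to the barrier? What happens at the two bonds to H5? Where does each step end?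

We begin with the barrier, and for all our energies, unless something else is named, barriers are counted from the reactant at its lowest located minimum and given in electronic energy, in the gas phase, at ωB97M-V/def2-TZVP//B3LYP-D3(BJ)/def2-SVP. In the calculation, from the propyl member to the phenyl member the barrier in electronic energy above the reactant at its lowest located minimum at ωB97M-V/def2-TZVP//B3LYP-D3(BJ)/def2-SVP in the gas phase goes up by 1.2 kcal/mol, from 27.6 kcal/mol to 28.8 kcal/mol.

Now we turn to the transition states, one member at a time. For what follows, by bond order is meant the Wiberg bond order in the IAO basis, at B3LYP-D3(BJ)/def2-SVP. The group stands on N4. The next bond to ask about is H5-N4, and then H5-C5. How do these two bonds stand against each other with propyl on N4? H5-C5 and H5-N4 are about equally far along at the transition state of the propyl member. And with phenyl on N4? At the transition state of the phenyl member, H5-C5 and H5-N4 are about equally far along. Setting the two optimised saddle points next to each other, the two members are about the same in the H5-N4 distance, the H5-C5 distance, the mean share of their change in bond order that the two forming and breaking bonds have made and the synchronicity, all at the transition state. As for the place on the path, the transition state is central in both members.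

That leaves the far end of the path, where the former H5 sits on N4 in `C=C(C)/C=C(/C)NCCC` and in `C=C(C)/C=C(/C)Nc1ccccc1`. Comparing each product with its reactant, the reaction energy in electronic energy between the reactant and the product, each at its lowest located minimum at ωB97M-V/def2-TZVP//B3LYP-D3(BJ)/def2-SVP in the gas phase for the propyl member, 2.7 kcal/mol, is lower than that for the phenyl member, 4.8 kcal/mol.

One further look at the pair of barriers, from the method that gave us the geometries: the barrier in electronic energy above the reactant at its lowest located minimum at B3LYP-D3(BJ)/def2-SVP in the gas phase for the phenyl member, 24.7 kcal/mol, is higher than that for the propyl member, 23.6 kcal/mol.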